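A forecaster working blind could see the structures, the bonds that change, the level, the medium and the question asked, and it could see no number of the calculation. The step as drawn is `[CH:7]#[N+:8][CH2-:1].C[C:4](C)=[CH:5][N+](=O)[O-]>>C[C:4]1(C)[CH:7]=[N:8][CH2:1][C@H:5]1[N+](=O)[O-]`. As drawn, from left to right, this step is a 1,3-dipolar cycloaddition of a nitrile ylide to an alkene. Partner A is `[CH:7]#[N+:8][CH2-:1]`, which bears C1, C7 and N8, and partner B is `C[C:4](C)=[CH:5][N+](=O)[O-]`, which bears C4 and C5. In partner A, C1 carries the formal negative charge and N8 the formal positive charge, and N8 is joined to C7 by a triple bond. In partner B, C4 bears two methyl groups and a double bond to C5, and C5 bears the nitro group. As drawn, C7-C4 and C1-C5 form, C4-C5 drops to a single bond, and C7-N8 drops to a double bond. The drawn product holds a five-membered ring.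

The forecaster reasoned, probably mistakenly, that the negatively charged C1 should be the nucleophilic end of the dipole and that C7 should be the electrophilic end; in a simple nitrile ylide the nucleophilic end is usually the nitrile carbon, here C7. It judged that a nucleophile would normally attach at C4 and that negative charge would be stabilised at C5. The forecaster concluded that the pairing of C1 with C5 and of C7 with C4 would be the electronically less natural one. It expected the two methyl groups on C4 to add a further cost at the forming C7-C4 bond. On that reasoning both effects should raise the barrier, but the forecaster argued that the reactive dipole and the electron-poor alkene should keep it in check. The forecaster reasoned that the strong exothermicity should give an early saddle point. It expected C1-C5 to be the more advanced bond, since on its premise the carbanion end should lead the attack. C7-C4 was expected to trail because of the two methyl groups and the supposedly weaker match at that site.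

Now the energies. Unless something else is named, an energy here is an electronic energy at ωB97M-V/def2-TZVP on geometries from B3LYP-D3(BJ)/def2-SVP in the gas phase and a barrier is counted from the separated molecules. For the step as a whole, the calculation gives a reaction energy of -75.7 kcal/mol between the separate, relaxed molecules of the two sides, in electronic energy at ωB97M-V/def2-TZVP//B3LYP-D3(BJ)/def2-SVP in the gas phase. The saddle point lies at a barrier of 3.3 kcal/mol above the separated molecules, in electronic energy at ωB97M-V/def2-TZVP//B3LYP-D3(BJ)/def2-SVP in the gas phase. The blind forecast of 11.0 kcal/mol for the barrier in electronic energy above the separated molecules at ωB97M-V/def2-TZVP//B3LYP-D3(BJ)/def2-SVP in the gas phase came out 7.7 kcal/mol too high.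

Two distortion terms describe what the partners spend on the way to that point. The first is an electronic distortion energy of partner A of 7.1 kcal/mol at B3LYP-D3(BJ)/def2-SVP in the gas phase. The second is an electronic distortion energy of partner B of 8.6 kcal/mol at B3LYP-D3(BJ)/def2-SVP in the gas phase. Against these stands an electronic interaction energy of -15.2 kcal/mol between the two distorted partners at the transition state at B3LYP-D3(BJ)/def2-SVP in the gas phase. The frontier orbitals of the separate partners offer a gap of 3.5 eV from the HOMO of partner A to the LUMO of partner B at B3LYP-D3(BJ)/def2-SVP and a gap of 7.3 eV from the HOMO of partner B to the LUMO of partner A at B3LYP-D3(BJ)/def2-SVP.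

The geometry comes next. The optimised saddle point has C7-C4 at 2.21 Å at the transition state. The forecast of 2.40 Å for C7-C4 came out 0.19 Å too long. The other forming bond stands at C1-C5 at 2.74 Å. The forecast of 2.20 Å for C1-C5 came out 0.54 Å too short. Next come C7-C4 at 1.52 Å at the product end of the path and C1-C5 at 1.54 Å.

How far have the bonds come at the saddle point? Bond orders are Wiberg bond orders in the IAO basis and charges are IAO charges, at B3LYP-D3(BJ)/def2-SVP. In those terms the structure carries a bond order of 0.31 for C7-C4 at the transition state and a bond order of 0.14 for C1-C5. C7-C4 has made 31% of its change in bond order, and C1-C5 has made 14% of its change in bond order. The blind forecast that C1-C5 would be the more advanced bond does not hold: C7-C4 leads. On average the two forming bonds stand at 23% of their change in bond order. The blind forecast that the transition state would be early holds: the saddle point is early.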